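The step as drawn, `C[N+:2]([C-:7](c1ccncc1)[CH:3]=[CH2:4])=[CH2:1]>>C[N:2]1[C:7](c2ccncc2)=[CH:3][CH2:4][CH2:1]1`, carries its substituents on two of the reacting atoms. N2 bears a methyl group, and C7 bears a pyridine ring, attached through the ring carbon opposite the ring nitrogen. The other reacting atoms hold hydrogens: C1 and C4 are methylene ends with two hydrogens each, and C3 has one hydrogen. The pyridine ring stands directly on C7, with N2 and C3 as the neighbouring reacting atoms on either side of that carbon. The methyl group stands on N2, between C1 and C7 in the chain.

The reactant `[CH2:4]=[CH:3][C-:7](c1ccncc1)[N+:2](=[CH2:1])C` is an open chain that runs C1, N2, C7, C3, C4. It is drawn with a double bond from C1 to N2, a single bond from N2 to C7, a single bond from C7 to C3 and a double bond from C3 to C4. Its formal charges sit on neighbouring atoms, the positive one on N2 and the negative one on C7.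

As drawn, from left to right, this step is a 1,5-electrocyclisation of a C-vinyl azomethine ylide.

The product `C[N:2]1[CH2:1][CH2:4][CH:3]=[C:7]1c1ccncc1` has the two methylene ends of that chain joined to each other. C1-C4 forms, and it is the one new bond of the step. The chain closes to a five-membered ring made of N2, C7, C3, C4 and C1. N2-C1 drops to a single bond. C3-C4 drops to a single bond as well. C7-C3 rises to a double bond, and this is the one carbon-carbon double bond of the new ring, with the pyridine ring on its C7 end. The drawn product carries formal charges on neither N2 nor C7. N2 now has three single bonds, to the methyl group, to C1 and to C7. C1 and C4 are adjacent methylene groups of the ring. The methyl group and the pyridine ring stay on the atoms that held them in the reactant, and every hydrogen stays on its carbon.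

How far a bond has come means the share that it has made of its change in Wiberg bond order between the path's two ends; energies are electronic, at B3LYP-D3(BJ)/def2-SVP, in the gas phase, counted from the minimum at the reactant end of the path. The step has a barrier of 8.5 kcal/mol and a reaction energy of -40.0 kcal/mol. At the saddle point C1-C4 measures 2.44 Å (bond order 0.41). At the saddle point the forming bond has come 31% of its way; its class, 95 steps computed alike, has a median of 31%, with eight of ten from 30% to 33%: this step lies at that median. Cut in two at their median reaction energy, -40.9 kcal/mol, these steps stand so: the more downhill half has its saddle points at a median of 31%, the other half at 32%: within a point of each other: in this class the two halves do not part; this step is of the less downhill half. Taken class by class, 154 classes computed alike: the classes' saddle points lie at a median of 26% in the third with the most downhill median reaction energies (-108.0 kcal/mol to -35.0 kcal/mol), 39% in the middle third, 51% in the third at the uphill end (-10.0 kcal/mol to +38.3 kcal/mol); this step's class, at -40.9 kcal/mol, belongs to the first third; for related steps textbooks know this direction, the more downhill the earlier the saddle point, as the Hammond postulate. On a next step of this step's class allow for 2 points to either side of the class's median: eight of ten or more of its steps lie within that.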